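Groups at the reacting atoms, straight off the drawing of `C[CH:6]=[C:5]=O.CC(C)[CH:1]=[O:2]>>CC(C)[C@H:1]1[C@@H:6](C)[C:5](=O)[O:2]1`. C6 carries a methyl group and one hydrogen, and it is double-bonded to C5. C5 carries no hydrogen and no carbon group beyond C6: its other partner is an unlabelled oxygen, also held by a double bond. So the ketene has one substituent at its reacting atoms, the methyl group on C6. The other molecule is an aldehyde. C1 carries one hydrogen and an isopropyl group, and it is double-bonded to O2. The carbon of the isopropyl group attached to C1 bears two methyl groups and one hydrogen, so the branch point stands directly next to C1. O2 carries nothing besides C1.

As drawn, from left to right, this step is a [2+2] cycloaddition of a ketene with a carbonyl compound to a beta-lactone.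

Now the bond changes, atom by atom. Two bonds form. The new bond C6-C1 joins the methyl-bearing carbon of the ketene to the aldehyde carbon. The new bond C5-O2 joins the ketene carbon that holds the unlabelled oxygen to the aldehyde oxygen. C6-C5 drops to a single bond. C1-O2 drops to a single bond. Every atom of both molecules stays in the product, and nothing leaves.

The product holds a four-membered ring of three carbons and one oxygen. Going round it: C1, C6, C5, O2, and back to C1. Note the end state of each labelled atom. C1 now bears its hydrogen, the isopropyl group, O2 and C6. C6 bears its hydrogen, the methyl group, C5 and C1. C5 bears C6 and O2, and it stays double-bonded to the unlabelled oxygen, which lies outside the ring. O2 is the ring oxygen, bonded to C1 and C5. The two substituents end up on neighbouring ring carbons: the isopropyl group on C1, the methyl group on C6. Both C1 and C6 are stereocentres in the product, each drawn with a defined configuration.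

Energies are electronic, at B3LYP-D3(BJ)/def2-SVP in the gas phase, counted from the complex of the two partners; how far a bond has come means the share made of its change in Wiberg bond order between the path's two ends. This step's barrier is 24.6 kcal/mol and its reaction energy -28.5 kcal/mol. The saddle point in numbers: C6-C1 2.32 Å (bond order 0.30) and C5-O2 1.79 Å (bond order 0.43). 35%: so far, on the mean, the two forming bonds have come at the saddle point; over 342 steps of the class, computed alike, the median is 34%, and the middle eight tenths run from 29% to 41%: this step lies inside that span. Cut in two at their median reaction energy, -30.7 kcal/mol, these steps part so: the more downhill half has its saddle points at a median of 32%, the other half at 36%: in this class the two halves do not part clearly; this step is of the less downhill half. Over 87 classes computed alike the classes' saddle points lie at a median of 27% in the most downhill third of the classes, by their median reaction energies (-107.9 kcal/mol to -31.5 kcal/mol), of 39% in the middle third and of 51% in the third at the uphill end (-9.5 kcal/mol to +39.7 kcal/mol); this step's class, at -30.7 kcal/mol, stands in the middle third; for related steps textbooks know this direction, the more downhill the earlier the saddle point, as the Hammond postulate.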